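What actually happens to the bonds when these two molecules join into a ring, and how high is the climb on the way?

Good question. Let us begin at the reactant end of the path, with the structures themselves: `C=C/[CH:9]=[N+:4](\C)[CH2-:3].C[Se][CH:6]=[CH2:5]>>C=C[C@@H:9]1[N:4](C)[CH2:3][CH2:5][C@H:6]1[Se]C`. As drawn, from left to right, this step is a 1,3-dipolar cycloaddition of an azomethine ylide to an alkene.

Read the left-hand molecule atom by atom. The nitrogen N4 carries a formal positive charge. It holds a methyl group, it is double-bonded to C9, and it is single-bonded to C3, a methylene end with a formal negative charge. C9 carries one hydrogen and a vinyl group. The right-hand molecule is smaller. C6 and C5 are joined by a double bond, C5 is a methylene end, and C6 carries a selenium atom that bears a methyl group.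

Now look at the product side. There, N4, C3, C5, C6 and C9 make up a five-membered ring. The left-hand molecule brings the chain C9, N4, C3, and the right-hand molecule brings the pair C6, C5: three atoms and two atoms, which gives the five ring atoms. N4 keeps its methyl group, C9 keeps the vinyl group, and C6 keeps the selenium with its methyl group. The formal charges are gone from the drawing. Read the pairing off the labels: the methylene end C3 meets the methylene end C5, and C9 meets C6. So two new bonds are needed: C9-C6 forms and C3-C5 forms. C9-N4 drops to a single bond, and C6-C5 drops to a single bond.

That leaves several open questions. In how many stages does the path run? Where on it does the transition state lie, and how high is it? And where does each of the two new bonds reach the midpoint of its change?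

Two conventions are needed for reading the numbers. Here, the level is B3LYP-D3(BJ)/def2-SVP in the gas phase and the energies are given in electronic energy, unless something else is named; a barrier is counted from the complex of the two partners. Likewise, bond orders are Wiberg bond orders in the IAO basis and charges are IAO charges.

Take the shape of the path: the path runs in one stage. Now keep your eye on the two distances between the carbons that are to be bonded, and on their bond orders: 25% into the stretch of the path in which the bonds change, the electronic energy at B3LYP-D3(BJ)/def2-SVP in the gas phase stands at 3.5 kcal/mol above the complex of the two partners; C9-C6 is 2.61 Å long (bond order 0.17), C3-C5 is 2.39 Å long (0.25).

Where is the top of the climb? The transition state lies at 31% of the stretch of the path in which the bonds change. Judged by how far the bond changes have come, the transition state is early. This transition state is exo, and its reacting atoms form a ring of five atoms. For the height of this point, the calculation gives a 3.8 kcal/mol barrier in electronic energy above the complex of the two partners at B3LYP-D3(BJ)/def2-SVP in the gas phase. A second computed value stands right beside it: a 5.3 kcal/mol barrier in electronic energy above the complex of the two partners at ωB97M-V/def2-TZVP//B3LYP-D3(BJ)/def2-SVP in the gas phase.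

Now the two new bonds. Where along the stretch does each one reach the midpoint of its change? C9-C6 is half changed at 58% of the stretch of the path in which the bonds change, and C3-C5 is half changed at 43% of that stretch.

Then look once more at the same two distances and bond orders, at a point on the product side of the transition state: 98% into the stretch of the path in which the bonds change, the electronic energy at B3LYP-D3(BJ)/def2-SVP in the gas phase stands at 37.7 kcal/mol below the complex of the two partners; C9-C6 is 1.79 Å long (bond order 0.85), C3-C5 is 1.57 Å long (0.97). The point at 98% of that stretch is not the path's end: its energy stands 10.4 kcal/mol above the minimum at the product end of the path. The step has a reaction energy of -48.1 kcal/mol in electronic energy between the minima at the two ends of the path at B3LYP-D3(BJ)/def2-SVP in the gas phase. For steps of this kind the more reliable ωB97M-V/def2-TZVP puts the reaction energy about 9 kcal/mol lower than B3LYP-D3(BJ)/def2-SVP does, which would make it about -57 kcal/mol for this step.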